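`C[C:10](c1c(F)c(F)c(F)c(F)c1F)=[CH2:6].C[C:3](=[O:7])[O:1][OH:9]>>C[C@:10]1(c2c(F)c(F)c(F)c(F)c2F)[CH2:6][O:9]1.C[C:3]([OH:7])=[O:1]`

`C[C:10](c1cccc(F)c1)=[CH2:6].C[C:3](=[O:7])[O:1][OH:9]>>C[C@:10]1(c2cccc(F)c2)[CH2:6][O:9]1.C[C:3]([OH:7])=[O:1]`

The two reactions drawn here belong to one class: read from left to right, each is an epoxidation of an alkene by a peracid (the Prilezhaev reaction).

The single change between the two structures is the aryl ring on the alkene: the pentafluorophenyl member carries a benzene ring with fluorine on all five free positions, and the 3-fluorophenyl member carries a benzene ring with one fluorine, meta to the point of attachment. Every other atom in the drawings is common to the two reactions. In each alkene, C10 bears a methyl group and the aryl ring and is double-bonded to the methylene carbon C6. The oxidant in both is peracetic acid: C3 bears a methyl group, the carbonyl oxygen O7 and the peroxy oxygen O1, and O1 is joined to O9, which carries H9. In both members, C6-O9 forms and C10-O9 forms, and O9 then bridges the two alkene carbons; O9-O1 breaks, O9-H9 breaks, and H9-O7 forms. C6-C10 drops to a single bond, C3-O7 drops to a single bond, and O1-C3 rises to a double bond. The changed group stands directly on C10, an atom that gains a bond to O9. C6 carries two hydrogens and no aryl ring. Each reaction gives an epoxide, a three-membered ring of two carbons and one oxygen, with the aryl ring and the methyl group on the same ring carbon. The second product in both is acetic acid.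

No lower barrier is named where the two lie within 1.0 kcal/mol; the barriers are told in electronic energy, all of them at B3LYP-D3(BJ)/def2-SVP; both media are asked on one set of geometries, optimised in the gas phase; the two barriers have one kind of zero: the separated molecules.

In the gas phase the barrier is 12.5 kcal/mol for the pentafluorophenyl member and 10.6 kcal/mol for the 3-fluorophenyl member; the 3-fluorophenyl member's is the lower by 1.9 kcal/mol.

The pentafluorophenyl member comes to a barrier of 10.7 kcal/mol in a conductor-like polarizable continuum model of acetonitrile, the 3-fluorophenyl member to one of 9.0 kcal/mol, a gap of 1.7 kcal/mol with the 3-fluorophenyl member as the lower.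

Between the gas phase and the conductor-like model of acetonitrile the two barriers move by -1.8 kcal/mol (the pentafluorophenyl member) and -1.6 kcal/mol (the 3-fluorophenyl member); with its sign, as the 3-fluorophenyl member's barrier less the pentafluorophenyl member's, the gap reads -1.9 kcal/mol and then -1.7 kcal/mol: a move of 0.2 kcal/mol.

Over 539 counted pairs, made of 397 reactions of this class, the sizes of the moves have these medians: 1.7 kcal/mol for a barrier, 0.5 kcal/mol for a gap; for eight of ten gaps the move is 1.3 kcal/mol or less; 380 of the pairs have a gap that is called in the gas phase: in the conductor-like model of acetonitrile the order is kept in 320 of these, turned round in 3 and too close to call in 57; the count holds this pair too.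

For a further pair of this class, carry the gap over from the gas phase to the conductor-like model of acetonitrile unchanged and allow 1.3 kcal/mol, which covers eight cases of ten; the barriers themselves move at least twice as far: 1.7 kcal/mol in the median against 0.5 kcal/mol; these numbers are on the change of medium alone, not on how true the continuum model is.

This pair's gap moves by 0.2 kcal/mol, within the 1.3 kcal/mol that eight of ten keep; the pair's order holds: the 3-fluorophenyl member has the lower barrier in the gas phase and in the conductor-like model of acetonitrile.

How often such an estimate holds was counted on some computed cases of the class; for further cases it may hold less often.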